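The 4-methoxyphenyl member is `COc1ccc([N+:7]([BH3-:3])=[CH2:4])cc1>>COc1ccc([N:7]([BH2:3])[CH3:4])cc1`, and the methoxymethyl member is `COC[N+:7]([BH3-:3])=[CH2:4]>>COC[N:7]([BH2:3])[CH3:4]`. Each of the two reactions drawn here, read from left to right, is a hydride shift from boron to carbon in the Lewis adduct of a borane and an imine. The single change between the two structures is the group on N7. In the 4-methoxyphenyl member, this group is a six-membered carbon ring bonded to N7 through one ring carbon, with a methoxy group on the ring carbon opposite. In the methoxymethyl member, it is a methylene carbon bonded to N7 and carrying a methoxy group through its oxygen. Each reactant is an overall neutral molecule with two formal charges. N7, the imine nitrogen, bears the positive charge and is double-bonded to the methylene carbon C4. B3, the boron bonded to N7, bears the negative charge and holds three hydrogens, H3 among them. In both reactions, the B3-H3 bond breaks and the H3-C4 bond forms. C4-N7 drops to a single bond, and both formal charges disappear. The varied group sits on N7, next to both C4 and B3, the two atoms that exchange H3. Each product is an aminoborane: B3 retains two hydrogens, and C4 is now a methyl group on N7.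

The two barriers have the same kind of zero: the reactant at its lowest located minimum; no lower barrier is named where the two lie within 1.0 kcal/mol; the geometries come from B3LYP-D3(BJ)/def2-SVP for both kinds of energy, the harmonic frequencies from the same level; every barrier below is computed at B3LYP-D3(BJ)/def2-SVP in the gas phase; a free energy here means 298.15 K and an ideal gas at 1 atm for every molecule. The barriers in electronic energy are 28.0 kcal/mol for the 4-methoxyphenyl member and 30.1 kcal/mol for the methoxymethyl member; between the two lies a gap of 2.1 kcal/mol, the 4-methoxyphenyl member being the lower. The 4-methoxyphenyl member's barrier stands at 26.5 kcal/mol and the methoxymethyl member's at 28.7 kcal/mol in free energy, a gap of 2.2 kcal/mol with the 4-methoxyphenyl member as the lower. From electronic energy to free energy the 4-methoxyphenyl member's barrier moves by -1.5 kcal/mol and the methoxymethyl member's by -1.4 kcal/mol; with its sign, as the methoxymethyl member's barrier less the 4-methoxyphenyl member's, the gap reads +2.1 kcal/mol and then +2.2 kcal/mol: a move of 0.1 kcal/mol. Over 130 counted pairs, made of 95 reactions of this class, barriers move by 0.8 kcal/mol in the median, gaps by 0.6 kcal/mol, each taken without its sign; in eight of ten pairs the gap moves by 1.3 kcal/mol at most; the order that is called in electronic energy, in 83 pairs, stands in free energy in 74, is turned round in none and is too close to call in 9; the count takes in this pair too. Where a further pair of the class comes in, the gap in electronic energy stands for the gap in free energy, give or take 1.3 kcal/mol in eight cases of ten; a single barrier moves further, though by less than twice as much: 0.8 kcal/mol in the median against 0.6 kcal/mol; the 1.3 kcal/mol comes from the spread of the gaps' moves and says nothing of the error of the harmonic treatment. This pair's own move of the gap, 0.1 kcal/mol, lies within the 1.3 kcal/mol that covers eight cases of ten; the 4-methoxyphenyl member has the lower barrier in electronic energy and in free energy alike: the order holds.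

How often such an estimate holds was counted on some computed cases of the class; for further cases it may hold less often.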